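How far off was a forecast of this reaction's transition state when it was made from the structures alone?

Let us start with what the forecaster had in front of it: the two drawn molecules, the product and the list of bonds that change. It had no number from the calculation, neither an energy nor a length. Here is the step as drawn: `C[N+:4](=[CH2:5])[CH2-:2].Clc1ccccc1C[C:8]#[CH:1]>>C[N:4]1[CH2:5][CH:1]=[C:8](Cc2ccccc2Cl)[CH2:2]1`. As drawn, from left to right, this step is a 1,3-dipolar cycloaddition of an azomethine ylide to an alkyne. Partner A is `[CH2:5]=[N+:4]([CH2-:2])C`, which bears C2, N4 and C5, and partner B is `[CH:1]#[C:8]Cc1ccccc1Cl`, which bears C1 and C8.

Read the structures slowly. N4 carries a methyl group and stands between the two methylene ends, C2 and C5. C1 is the terminal carbon of the triple bond, and C8 carries the methylene group that links it to the chlorinated benzene ring. Two bonds form, C5-C1 and C2-C8, and they close a five-membered ring that holds N4, C5, C1, C8 and C2. The triple bond between C1 and C8 ends up as the ring double bond, and the double bond between N4 and C5 becomes a single bond.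

The forecaster reasoned that C2 and C5 carried no stabilising group, so it expected the ylide to be very reactive even toward an alkyne with only an alkyl group on it. From those structures one would expect a low barrier. The forecaster judged the two ends of the ylide equivalent, and it reasoned that any difference between the forming bonds had to come from the alkyne. The forecaster thought the bond from C5 to the terminal carbon C1 should be the shorter one at the transition state. The bond from C2 to the substituted carbon C8 would be the longer one. The forecaster judged the reaction strongly exothermic and expected an early transition state with both forming bonds still long.

Now to the calculation, one question at a time. What does the saddle point look like? The transition state has a single imaginary frequency of 254i cm-1. Along the path the bonds change in one stage. Along the path C5-C1 and C2-C8 change together.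

How long are the forming bonds at that point? The optimised structure has C5-C1 at 2.55 Å at the transition state. The forecast of 2.25 Å for C5-C1 came out 0.30 Å too short. The other forming bond shows C2-C8 at 2.54 Å. The forecast of 2.40 Å for C2-C8 came out 0.14 Å too short, which counts as a hit. For comparison with the finished ring, the calculation has C5-C1 at 1.51 Å at the product end of the path and C2-C8 at 1.52 Å.

How far have the bonds come? By bond order is meant the Wiberg bond order in the IAO basis, by charge the IAO charge, at B3LYP-D3(BJ)/def2-SVP. The forming bonds stand at C5-C1 with a bond order of 0.19 at the transition state and C2-C8 with a bond order of 0.18. The bonds inside the partners show C5-N4 with a bond order of 1.36, N4-C2 with a bond order of 1.35 and C1-C8 with a bond order of 2.67. At the transition state, C5-C1 and C2-C8 are about equally far along. As a measure of progress, the two forming bonds have made 17% of their change in bond order on average at the transition state. The blind forecast that the transition state would be early holds: this is an early transition state. Charge crosses between the partners as well: partner A has given up 0.12 e of charge at the transition state, and partner B has taken up 0.12 e of charge at the transition state.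

That leaves the energies. Unless something else is named, barriers are counted from the separated molecules and given in electronic energy, in the gas phase, at M06-2X/def2-TZVP//B3LYP-D3(BJ)/def2-SVP. What does it cost to bend the partners into place? Partner A needs 3.7 kcal/mol of electronic energy to distort partner A into its transition-state shape at B3LYP-D3(BJ)/def2-SVP in the gas phase. Partner B needs 6.8 kcal/mol of electronic energy to distort partner B into its transition-state shape at B3LYP-D3(BJ)/def2-SVP in the gas phase. Set beside these costs stands an electronic interaction energy of -12.5 kcal/mol between the two distorted partners at the transition state at B3LYP-D3(BJ)/def2-SVP in the gas phase. What does the whole step amount to? The calculation arrives at a reaction energy of -82.3 kcal/mol in electronic energy between the separate, relaxed molecules of the two sides at M06-2X/def2-TZVP//B3LYP-D3(BJ)/def2-SVP in the gas phase.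

And how high is the barrier? Two values answer that. The calculation gives a 4.8 kcal/mol barrier in electronic energy above the complex of the two partners at M06-2X/def2-TZVP//B3LYP-D3(BJ)/def2-SVP in the gas phase. It also gives a 1.4 kcal/mol barrier in electronic energy above the separated molecules at M06-2X/def2-TZVP//B3LYP-D3(BJ)/def2-SVP in the gas phase. The blind forecast of 11.0 kcal/mol for the barrier in electronic energy above the separated molecules at M06-2X/def2-TZVP//B3LYP-D3(BJ)/def2-SVP in the gas phase came out 9.6 kcal/mol too high.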